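Look at this drawing with me: `c1cc(Cn2c3[c:3](ncnc3nc2)[CH:8]=[CH2:9])ccc1.F[C:6](F)F>>C(c1ccccc1)n1cnc2c1[c:3]([CH:8][CH2:9][C:6](F)(F)F)ncn2`.

The forecaster thought at once of an electrophilic trifluoromethyl radical attacking the terminal carbon C9 of a vinyl group on a purine ring. Now read the drawing yourself. The one new bond is C9-C6, and C9-C8 turns into a single bond. In the product the unpaired electron sits on C8, next to ring carbon C3. The drawing shows an addition of a carbon radical to the unsubstituted end of a vinyl arene.

What does that suggest about the barrier? The forecaster reasoned that this reactive radical should add readily to a simple alkene. It reasoned that the electron-poor purine ring should weaken the polar charge transfer from alkene to radical. It also expected delocalisation of the radical into the ring to lower the barrier, and it judged that the two effects would largely offset each other. It pictured the radical lying weakly against the substrate before attack, and it reasoned that some of this attraction would have to be given up. A tighter transition state should add a little more to the free energy barrier. The forecaster concluded with a single figure for that barrier.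

How long should the forming bond be at the transition state? The forecaster reasoned that the step should be strongly exothermic since a sigma bond would replace a pi bond. It expected an early transition state for that reason, and it expected the forming bond to be long there, well beyond its final length.

Turn now to the calculation. The zero is the complex of both partners, in gas-phase free energy (low modes treated after Grimme, 1 atm and 298 K). The origin of the geometries and energies is a neural network potential named OrbMol v2.

How high is the climb, then? You arrive at a barrier of 3.0 kcal/mol. The blind guess of 4.5 kcal/mol for the barrier lies 1.5 kcal/mol over the calculated value. A single conformer and arrangement of the partners was followed, and a lower one is not ruled out.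

And the overall energy change? The same computation finds a -42.6 kcal/mol reaction energy from one end of the path to the other.

Now compare the structures, bond by bond. The vinyl group and its ring link show C9-C8 measuring 1.33 Å at the reactant end beside C8-C3 of length 1.47 Å at the reactant end of the path. Next come C9-C8 measuring 1.34 Å at the saddle point and C8-C3 measuring 1.47 Å in the transition structure. Then come C9-C8 measuring 1.49 Å at the path's end and C8-C3 measuring 1.41 Å in the path's last minimum.

What about the new bond itself? You find a C9-C6 separation of 1.51 Å at the product end. Its counterpart is C9-C6 measuring 2.53 Å in the transition state. The guess of 2.40 Å for C9-C6 is 0.13 Å shorter than the calculated value. The potential approximates ωB97M-V in def2-TZVPD.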